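`COC(=O)[N:5]=[N+:4]=[N-:9].CC(C)/[CH:1]=[CH:8]\C`

Five atoms make up the ring in which the bonds change: N5, N4 and N9 of the azide, and C1 and C8 of the alkene. The whole step, with these labels on its atoms, is `COC(=O)[N:5]=[N+:4]=[N-:9].CC(C)/[CH:1]=[CH:8]\C>>COC(=O)[N:5]1[N:4]=[N:9][C@@H:8](C)[C@H:1]1C(C)C`. As drawn, from left to right, this step is a 1,3-dipolar cycloaddition of an azide to an alkene.

Read the azide along its chain. N5 carries the methoxycarbonyl group and is joined to N4, which bears the formal positive charge. N4 is joined in turn to N9, which bears the formal negative charge. In the alkene, C1 carries the isopropyl group and C8 carries the methyl group, each with one hydrogen, and the drawing puts these two groups cis across C1-C8.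

The product as drawn has a ring of five atoms, three nitrogens and two carbons, and it carries no formal charges. Two bonds form, N5-C1 and N9-C8. N5-N4 drops to a single bond, and C1-C8 drops to a single bond.

Along the path, two distances are to be watched, N5-C1 and N9-C8, with the energy beside them. Energies are given in electronic energy at B3LYP-D3(BJ)/def2-SVP in the gas phase and a barrier is counted from the complex of the two partners, unless something else is named. Charges are IAO charges and bond orders are Wiberg bond orders in the IAO basis. Look to the pairs N5 and C1, and N9 and C8: once 25% of the stretch of the path in which the bonds change lies behind, the electronic energy at B3LYP-D3(BJ)/def2-SVP in the gas phase has come to 15.9 kcal/mol above the complex of the two partners; N5-C1 measures 2.40 Å (bond order 0.14), N9-C8 measures 2.34 Å (0.19).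

Where on the path does the transition state lie? The transition state is reached at 42% of the stretch of the path in which the bonds change.

What do N5-C1 and N9-C8 measure at that place? Once 42% of the stretch of the path in which the bonds change lies behind, the electronic energy at B3LYP-D3(BJ)/def2-SVP in the gas phase has come to 17.8 kcal/mol above the complex of the two partners; N5-C1 measures 2.26 Å (bond order 0.26), N9-C8 measures 2.10 Å (0.37).

How far have the two forming bonds come in bond order at the transition state? The two forming bonds have made 33% of their change in bond order at the transition state, on average: by that measure (under 40% early, over 60% late) it is early; where it lies on the way, in per cent of the stretch, is another measure.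

How high does the transition state stand? The calculation finds a barrier that comes to 17.8 kcal/mol above the complex of the two partners, in electronic energy at B3LYP-D3(BJ)/def2-SVP in the gas phase. Beside it stands a barrier that comes to 23.2 kcal/mol above the complex of the two partners, in electronic energy at ωB97M-V/def2-TZVP//B3LYP-D3(BJ)/def2-SVP in the gas phase.

Along the path the bonds change in one stage. Turn again to N5-C1 and N9-C8: once 100% of the stretch of the path in which the bonds change lies behind, the electronic energy at B3LYP-D3(BJ)/def2-SVP in the gas phase has come to 11.5 kcal/mol below the complex of the two partners; N5-C1 measures 1.66 Å (bond order 0.86), N9-C8 measures 1.50 Å (0.96).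

The path goes on beyond the point at 100% of that stretch: the energy there is still 13.9 kcal/mol above the minimum at the product end of the path. The calculation gives a reaction energy that comes to -25.4 kcal/mol between the minima at the two ends of the path, in electronic energy at B3LYP-D3(BJ)/def2-SVP in the gas phase.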